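The groups around the reacting atoms can be read directly from the reaction as drawn: `[CH3:7][OH:3].C[C:2](C)=[N:5]c1ccc(C#N)cc1>>[CH2:7]=[O:3].C[CH:2](C)[NH:5]c1ccc(C#N)cc1`. On the left stand two molecules, methanol `[CH3:7][OH:3]` and an imine `C[C:2](C)=[N:5]c1ccc(C#N)cc1`. In methanol, C7 carries three hydrogens, among them H7, and a single bond to O3; it bears no carbon substituent. O3 carries H3, the hydroxyl hydrogen. In the imine, C2 bears two methyl groups and no hydrogen, and its double bond runs to N5. Besides C2, N5 bears one substituent, an aryl ring, and it carries no hydrogen. That ring holds a cyano group at the position para to N5, so the cyano group is attached to no reacting atom, whereas the two methyl groups and the aryl ring each sit directly on one. On the right stand formaldehyde `C=O` and the secondary amine `CC(C)Nc1ccc(C#N)cc1`.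

The step drawn here, read from left to right, is an uncatalysed transfer of two hydrogens from an alcohol to an imine.

Each hydrogen moves between two atoms of the drawn partners. H7 passes from carbon to carbon: H7-C7 breaks and H7-C2 forms. H3 passes from oxygen to nitrogen: O3-H3 breaks and H3-N5 forms. Two bonds thus form and two break, all of them bonds to hydrogen. Between the heavier atoms, C7-O3 rises to a double bond and C2-N5 drops to a single bond. Each partner therefore changes at two neighbouring atoms: methanol gives up one hydrogen from C7 and one from O3, and the imine takes up one on C2 and one on N5. C7 keeps its two other hydrogens, which make up the methylene end of formaldehyde. O3 ends with no hydrogen, bonded to C7 alone. C2 ends with four single bonds, to the former H7, to N5 and to the two methyl groups, and is now the central carbon of an isopropyl group. N5 ends with three single bonds, to C2, to the former H3 and to the aryl ring. The two methyl groups, the aryl ring and the cyano group keep all their bonds as drawn.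

How far a bond has come means the share that it has made of its change in Wiberg bond order between the path's two ends; energies are electronic, at B3LYP-D3(BJ)/def2-SVP, in the gas phase, counted from the complex of the two partners. The barrier comes to 31.6 kcal/mol, the reaction energy to -0.6 kcal/mol. The saddle point has H7-C2 at 1.52 Å (bond order 0.32), H3-N5 at 1.11 Å (bond order 0.64), H7-C7 at 1.27 Å (bond order 0.59) and O3-H3 at 1.43 Å (bond order 0.25). The 38 steps of its class, computed alike, have a median of 52% for how far the four forming and breaking bonds have come at the saddle point, and eight of ten lie between 49% and 56%; here it is 54% on the mean: this step lies inside that span. Of these steps the half with a reaction energy of +2.2 kcal/mol or under has its saddle points at a median of 50%, the other half at 53%: in this class the bonds have come less far at the saddle points of the less uphill steps; this step is of the less uphill half. Three classes computed alike, in the order of their median reaction energies, each with that median and with the median of how far the bonds have come at its saddle points: 1,474 steps of the kind a 1,3-dipolar cycloaddition of a nitrile oxide to an alkene: -34.6 kcal/mol, 26%; 2,118 steps of the kind a Claisen-type [3,3]-sigmatropic rearrangement of an allyl vinyl or allyl aryl ether, sulfide or amine: -16.3 kcal/mol, 44%; this step's own class, 38 steps: +2.2 kcal/mol, 52%. In this step's class the bonds have come within 4 points of the class's median in eight of ten or more of the steps: so much to allow for on a next step of the class; less far the less uphill that next step is. At the more reliable ωB97M-V/def2-TZVP the median reaction energy for the 1,3-dipolar cycloaddition of a nitrile oxide to an alkene would be about -45 kcal/mol in place of -34.6 kcal/mol.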